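Student: Which bonds are made and which are changed in `C[N-:3][N+:9]#[C:4]C(F)(F)F.N#CC[CH:7]=[CH2:8]>>C[N:3]1[N:9]=[C:4](C(F)(F)F)[CH2:8][C@H:7]1CC#N`, and what barrier does the calculation give?

Tutor: Two bonds have to be made: C4-C8 and N3-C7. Nothing has to break outright, yet two multiple bonds give up order: C4-N9 is a triple bond in the one partner and a double bond in the product, and C8-C7 is a double bond in the alkene and a single bond in the product.

Now read the two partners one at a time. In `C[N-:3][N+:9]#[C:4]C(F)(F)F` a chain of three atoms carries the reacting ends: N3 holds a methyl group and a formal negative charge, N9 in the middle holds a formal positive charge, and C4 holds the trifluoromethyl group. In `N#CC[CH:7]=[CH2:8]` the double bond has two different ends: C8 is a bare methylene end, and C7 bears one hydrogen and a side chain made of a methylene and a cyano group. The two outer atoms of the chain, N3 and C4, take up the new bonds, each to one end of the double bond. N9 gains no new neighbour. The drawn product tells which end goes where: C4 is joined to the methylene end C8, and N3 is joined to C7, the carbon with the side chain.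

Follow the ring round in `C[N:3]1[N:9]=[C:4](C(F)(F)F)[CH2:8][C@H:7]1CC#N`: N3, N9, C4, C8, C7 and back to N3, five atoms in all. N9 and C4 keep a double bond between them, the methyl and trifluoromethyl groups stay where they were, and C7 is now a stereocentre, drawn as one configuration. The cyano group comes through untouched. The calculation treats all this as a single step with one transition state, and there the reacting atoms form a ring of five atoms. The remaining question is the height of that saddle point.

No structure was relaxed in a solvent: each number there rests on single points at the gas-phase geometries and is set against the gas phase; energies are electronic, at B3LYP-D3(BJ)/def2-SVP, the barrier counted from the complex of the two partners; 0.5 kcal/mol or less counts as about the same. For this step the calculation finds a barrier of 7.4 kcal/mol in the gas phase. In the conductor-like model acetonitrile lowers the barrier by 0.6 kcal/mol and toluene lowers it by 0.3 kcal/mol: the second counts as about the same as in the gas phase. In SMD acetonitrile lowers the barrier by 0.4 kcal/mol and toluene raises it by 0.2 kcal/mol: both count as about the same as in the gas phase. The conductor-like model and SMD lie within 0.5 kcal/mol of each other in the barrier, for each solvent. By charge is meant the IAO charge. The labelled atoms are N3, N9 and C4 of the first partner and C7 and C8 of the alkene: C4-C8 and N3-C7 are the new bonds, C4-N9 goes from triple to double as drawn, and C8-C7 drops to a single bond. At the transition state the labelled atoms bear 0.15 e less charge, signs aside, than at the reactant end of the path. Of every 100 steps computed alike whose labelled atoms bear over 0.10 e less charge, signs aside, at the transition state, acetonitrile in the conductor-like model lowers the barrier in 31, leaves it about the same in 36 and raises it in 33: this step is one of the 31 with the lower barrier; in SMD acetonitrile leaves this step's barrier about the same.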